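The bonds to be made and broken are named by the atom labels of the reaction as drawn: `NN[C:8](=O)[C:1](=[CH2:5])[NH2:4]>>NN[C:8](=O)[CH2:5][C-:1]=[NH2+:4]`. A carbon-carbon bond forms, a carbon-carbon bond breaks, a carbon-nitrogen single bond becomes a double bond and a carbon-carbon double bond becomes a single bond: this step and the other members of its class, steps that start from one molecule, taken from a public data set and computed anew, share this pattern of bonds. Of a structure only the changing bonds, and which of them have an atom in common, decide on membership; 10 non-hydrogen atoms is the largest member's size. In this step C8-C5 forms and C8-C1 breaks, C1-N4 rises to a double bond and C1-C5 drops to a single bond. The reactant, `[CH2:5]=[C:1]([NH2:4])[C:8](=O)NN`, is an open-chain hydrazide with three non-hydrogen neighbours on C1: the amino nitrogen N4, the methylene end C5 and the carbonyl carbon C8. C1 and C5 are the two ends of the carbon-carbon double bond, and N4 carries two hydrogens as a neutral amino group. C8 bears the carbonyl oxygen and the hydrazide chain of two nitrogen atoms. At the saddle point three of the four labelled atoms form a ring, and the other labelled atom lies outside it. In the product, `NN[C:8](=O)[CH2:5][C-:1]=[NH2+:4]`, C8 stands on C5, which has become a methylene link between C8 and C1. C1 bears no hydrogen and has N4 and C5 as its two neighbours, with a formal negative charge; N4 bears a formal positive charge. The two barriers told here count from the minimum at the reactant end of the path; in this class one molecule passes through the saddle point; all at B3LYP-D3(BJ)/def2-SVP in the gas phase, the geometries and harmonic frequencies too. To the electronic barrier is added the change in zero-point energy, the energy that a molecule's vibrations keep even at absolute zero. This step's barrier is 65.3 kcal/mol in electronic energy and 63.2 kcal/mol with zero-point energy: a correction of -2.1 kcal/mol. 110 steps of the class are counted: their median correction is -2.0 kcal/mol, and four of five run from -2.6 kcal/mol to -1.6 kcal/mol; this step's correction lies inside that range. On a further step of the class take 2.0 kcal/mol off the electronic barrier and keep a margin of 0.6 kcal/mol: that held in at least four of five counted steps. Tried on this step: 65.3 kcal/mol with 2.0 kcal/mol taken off comes to 63.3 kcal/mol; the calculation gives 63.2 kcal/mol: 0.1 kcal/mol off, inside the margin.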